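Question: which bonds are made and broken between the named atoms of `C[C:1]1=[CH:2][CH2:11][CH:3]=[C:7](c2ccc([N+](=O)[O-])cc2)[CH2:5]1>>C[c:1]1[cH:2][cH:11][cH:3][c:7](-c2ccc([N+](=O)[O-])cc2)[cH:5]1.[H][H]`, what does each ring atom carry, and how high is the barrier?

The step drawn here, read from left to right, is a loss of dihydrogen from a cyclohexa-1,4-diene to an arene.

One bond is made, H11-H5, and two are broken, H11-C11 and C5-H5. The diene is a six-membered ring that runs C1, C2, C11, C3, C7, C5 and back to C1. It holds two double bonds, C2-C1 and C7-C3, and these are kept apart by two methylene carbons, C11 and C5, which stand opposite each other in the ring. Each methylene carbon bears two hydrogens: H11 is the one that leaves C11, and H5 is the one that leaves C5. C2 and C3 bear one hydrogen each. C1 bears a methyl group. C7 bears a phenyl ring with a nitro group para to the bond that joins it to C7. C5 lies between the two substituted carbons, C1 and C7, and C11 lies between the two unsubstituted ones, C2 and C3. The methyl group and the nitrophenyl group keep all their bonds.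

Inside the ring, C11-C2, C11-C3, C1-C5 and C5-C7, single as drawn in the diene, gain double-bond character. C2-C1 and C7-C3, double as drawn in the diene, become ring bonds of the arene. What is new in the product is the benzene ring, with the methyl group on C1 and the nitrophenyl group on C7 in a meta relation across C5, and one hydrogen left on each of C11 and C5.

In this class one molecule passes through the saddle point; level, geometries and harmonic frequencies: B3LYP-D3(BJ)/def2-SVP, gas phase; both barriers count from the reactant at its lowest located minimum. Vibrations keep half a quantum each even at absolute zero: the zero-point energy; its change on the way to the saddle point goes into the barrier. In electronic energy 46.4 kcal/mol, with zero-point energy 41.7 kcal/mol: this reaction's correction comes to -4.7 kcal/mol. In the 74 reactions counted for this class the median correction is -4.6 kcal/mol, four in five from -5.0 kcal/mol to -4.4 kcal/mol. For a further reaction of the class: its electronic barrier less 4.6 kcal/mol, margin 0.4 kcal/mol: enough in at least four of five counted reactions. What the median correction gives here, 41.8 kcal/mol, misses the computed 41.7 kcal/mol by 0.1 kcal/mol: inside the margin.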